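`CC(=O)[C@@H:9]1[CH:7]=[CH:2][O:8]1`

Notes for later; read the structures before anything else. C9 is a ring carbon that carries the acetyl group and one hydrogen, and it is a stereocentre as drawn. Next to C9 sits C7, a ring carbon with one hydrogen, joined by a double bond to C2. C2 also has one hydrogen and is bonded to the ring oxygen O8. O8 is bonded to C9, which completes the ring. The drawn ring has four atoms. The acetyl group stands outside the ring, and its own carbon-oxygen double bond is drawn the same on both sides of the arrow.

The reaction as drawn is `CC(=O)[C@@H:9]1[CH:7]=[CH:2][O:8]1>>CC(=O)/[CH:9]=[CH:7]/[CH:2]=[O:8]`.

As drawn, from left to right, this step is a four-electron ring opening of a 2H-oxete.

Reading across the arrow, the ring is gone and an open chain stands in its place: the acetyl group, then C9, C7, C2 and O8 in a row. O8-C9 breaks. O8-C2 rises to a double bond. C7-C9 rises to a double bond. C2-C7 drops to a single bond. So the carbon-carbon double bond moves from one side of C7 to the other, and C2 ends up as an aldehyde carbon with O8 at the end of the chain. For reading the bonds, bond orders are Wiberg bond orders in the IAO basis and charges are IAO charges.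

What is open? How high is the climb from the ring to the chain? Where on the path does the transition state lie? How many stages does the path have? Where in the stretch of bond change does the breaking bond get through its change? And how does the energy of the chain compare with that of the ring? For the numbers, unless something else is named, an energy here is an electronic energy at B3LYP-D3(BJ)/def2-SVP in the gas phase, and a barrier is counted from the minimum at the reactant end of the path.

Now along the path, from the ring end. The bond to watch is O8-C9, the one ring bond that goes: at 2% of the stretch of the path in which the bonds change the electronic energy at B3LYP-D3(BJ)/def2-SVP in the gas phase is 11.5 kcal/mol above the minimum at the reactant end of the path, with O8-C9 at 1.63 Å (bond order 0.86).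

On to the top of the climb. In the calculation, the transition state lies at 51% of the stretch of the path in which the bonds change, and judged by how far the bond changes have come, the transition state is central. The climb to that transition state comes out as a barrier in electronic energy above the minimum at the reactant end of the path at B3LYP-D3(BJ)/def2-SVP in the gas phase that comes to 25.8 kcal/mol, set beside a barrier in electronic energy above the minimum at the reactant end of the path at ωB97M-V/def2-TZVP//B3LYP-D3(BJ)/def2-SVP in the gas phase that comes to 29.6 kcal/mol. As for stages, the path has a single stage.

Look again at the ring bond at the top: at 51% of the stretch of the path in which the bonds change the electronic energy at B3LYP-D3(BJ)/def2-SVP in the gas phase is 25.8 kcal/mol above the minimum at the reactant end of the path, with O8-C9 at 1.97 Å (bond order 0.54). Then, for that same bond, O8-C9 reaches half of its change at 55% of the stretch of the path in which the bonds change.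

On the other side of the top, O8 and C9 are again the pair to look at. The calculation places a point there: at 96% of the stretch of the path in which the bonds change the electronic energy at B3LYP-D3(BJ)/def2-SVP in the gas phase is 10.3 kcal/mol above the minimum at the reactant end of the path, with O8-C9 at 2.25 Å (bond order 0.13).

The point at 96% of that stretch is not the path's end: its energy stands 39.4 kcal/mol above the minimum at the product end of the path. The step has a reaction energy in electronic energy between the minima at the two ends of the path at B3LYP-D3(BJ)/def2-SVP in the gas phase that comes to -29.1 kcal/mol.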